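I start with one member as drawn, the isopropyl case: `C[c:2]1[n:4][n:1][cH:9][n:10][n:6]1.CC(C)[C:7]#[CH:3]>>CC(C)[C:7]1=[CH:3][C@H:9]2[N:1]=[N:4][C@:2]1(C)[N:6]=[N:10]2`. I read the ring first. C2 carries a methyl group. C9 carries a hydrogen. On the alkyne, C3 carries a hydrogen and C7 carries the group that varies. Two bonds form: C2-C7 and C9-C3. So the carbon with the varied group ends up joined to the ring carbon with the methyl. The six-membered ring becomes a bridged bicycle. N4-N1 and N6-N10 rise to a double bond. The triple bond C7-C3 is drawn as a double bond in the product.

Now the other partners. The (trimethylsilyl)methyl alkyne is `[CH:3]#[C:7]C[Si](C)(C)C`. The trimethylsilyl alkyne is `[CH:3]#[C:7][Si](C)(C)C`. The tert-butyl alkyne is `[CH:3]#[C:7]C(C)(C)C`. I sort them by the atom on C7. Three members put carbon there, and one puts silicon there. The isopropyl group branches at that carbon into two methyls. The tert-butyl group branches there into three. The (trimethylsilyl)methyl group has a methylene between C7 and silicon. The trimethylsilyl group has silicon directly on C7.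

Before any number, I ask what the structures would lead one to expect. The forecaster reasoned that the ring would accept electron density and that the alkyne would give it. The forecaster expected the barrier to fall with a group that pushed density into the triple bond. It also expected the barrier to rise with a group that pulled density out or pressed on the forming C2-C7 bond. The forecaster argued that this bond would be the more hindered one since C2 bore a methyl group. The forecaster judged that the (trimethylsilyl)methyl group would be the best donor, with its carbon-silicon bond one atom removed from the triple bond. It reasoned that this member would have the lowest barrier. The forecaster judged that the isopropyl group would come next as a plain alkyl donor. The forecaster thought that the tert-butyl group would donate about as well and would cost more, with three methyls against the methyl on C2. The forecaster argued that the trimethylsilyl group would withdraw some density and would press on the forming bond. It reasoned that this member would have the highest barrier of all.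

Now I need energies. In the calculation, the level is ωB97M-V/def2-TZVP//B3LYP-D3(BJ)/def2-SVP in the gas phase, the energies are given in electronic energy and a barrier is counted from the separated molecules, unless something else is named.

The four barriers come next. The blind forecast that the barriers would rise in the order the (trimethylsilyl)methyl member, the isopropyl member, the tert-butyl member and the trimethylsilyl member does not hold: in rising order of the barrier in electronic energy above the separated molecules at ωB97M-V/def2-TZVP//B3LYP-D3(BJ)/def2-SVP in the gas phase: the (trimethylsilyl)methyl member, 18.7 kcal/mol, and the isopropyl member, 18.8 kcal/mol, and the trimethylsilyl member, 19.5 kcal/mol, about the same; the tert-butyl member, 24.1 kcal/mol. The series spans a range of 5.4 kcal/mol between the lowest and the highest value of the barrier in electronic energy above the separated molecules at ωB97M-V/def2-TZVP//B3LYP-D3(BJ)/def2-SVP in the gas phase in the series.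

I take one quantity at a time. First, the reaction energy. In rising order of the reaction energy in electronic energy between the separate, relaxed molecules of the two sides at ωB97M-V/def2-TZVP//B3LYP-D3(BJ)/def2-SVP in the gas phase: the (trimethylsilyl)methyl member, -38.8 kcal/mol, and the isopropyl member, -38.8 kcal/mol, about the same; the tert-butyl member, -35.4 kcal/mol; the trimethylsilyl member, -33.6 kcal/mol.

Next I fix what charge and bond order mean. Here, by bond order is meant the Wiberg bond order in the IAO basis, by charge the IAO charge, at B3LYP-D3(BJ)/def2-SVP.

How far along is each transition state? The transition state is early in all four members. I check that member by member. The two forming bonds have made 31% of their change in bond order on average at the transition state of the isopropyl member, and the two forming bonds have made 30% of their change in bond order on average at the transition state of the (trimethylsilyl)methyl member. The two forming bonds have made 31% of their change in bond order on average at the transition state of the trimethylsilyl member, and the two forming bonds have made 31% of their change in bond order on average at the transition state of the tert-butyl member.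

How evenly do the two new bonds change? In rising order of the synchronicity at the transition state: the tert-butyl member, 0.71; the (trimethylsilyl)methyl member, 0.79, and the isopropyl member, 0.82, about the same; the trimethylsilyl member, 0.89. One member has a fact of its own here. At the transition state of the tert-butyl member, C2-C7 is less advanced than C9-C3.

Now the charges. I begin with the atom that bears the group. In rising order of the charge on C7 at the transition state: the trimethylsilyl member, -0.30 e; the isopropyl member, 0.01 e, and the tert-butyl member, 0.01 e, and the (trimethylsilyl)methyl member, 0.02 e, about the same.

Three reacting atoms remain: C2, C9 and C3. I go through them one member at a time. I read 0.19 e on C2 at the transition state of the isopropyl member, 0.06 e on C9 and -0.21 e on C3. Next come 0.19 e on C2 at the transition state of the (trimethylsilyl)methyl member, 0.06 e on C9 and -0.23 e on C3. Then I find 0.20 e on C2 at the transition state of the trimethylsilyl member, 0.05 e on C9 and -0.16 e on C3. I close on 0.17 e on C2 at the transition state of the tert-butyl member, 0.07 e on C9 and -0.21 e on C3.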